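Notes on the aryl azide and the bromoalkyne, for later me.

Reactant end of the path: two molecules as drawn, `COc1ccccc1[N:3]=[N+:5]=[N-:8]` and `C[C:9]#[C:4]Br`. In the azide, three nitrogens form an open chain. N3 is bonded to the benzene ring, N5 in the middle carries the formal plus charge, and N8 at the end carries the formal minus charge. The methoxy group sits on the ring carbon next to the one bearing N3. In the alkyne, C9 carries the methyl group, C4 carries the bromine, and a triple bond joins the two.

Now the other end, `COc1ccccc1-[n:3]1[n:5][n:8][c:4](Br)[c:9]1C`. The product has a five-membered ring of three nitrogens and two carbons, with the aryl group on one nitrogen and methyl and bromine on the neighbouring carbons. Reading the labels: N3-C9 forms and N8-C4 forms. N3 therefore ends up next to the methyl-bearing carbon, and N8 next to the bromine-bearing carbon. N5 and N8 stay bonded to each other, and so do C9 and C4, both pairs now inside the ring.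

That leaves two things to follow. Where on the path does the transition state lie? And do N3-C9 and N8-C4 change together or one after the other?

Conventions, written down once. By bond order is meant the Wiberg bond order in the IAO basis. Barriers are counted from the complex of the two partners; unless something else is named they are given in electronic energy, in the gas phase, at B3LYP-D3(BJ)/def2-SVP.

Walking the path from the reactant end, the saddle point is the place to locate. In the calculation, the transition state lies at 28% of the stretch of the path in which the bonds change, and judged by how far the bond changes have come, the transition state is early.

How high is that saddle point? The calculation assigns it a barrier of 23.8 kcal/mol in electronic energy above the complex of the two partners at B3LYP-D3(BJ)/def2-SVP in the gas phase. Beside it stands a barrier of 26.6 kcal/mol in electronic energy above the complex of the two partners at ωB97M-V/def2-TZVP//B3LYP-D3(BJ)/def2-SVP in the gas phase.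

What about the two new bonds at that same place? There, at the transition state, N8-C4 and N3-C9 are about equally far along.

Next, over the top, the thing to look at is the pair of nitrogen-carbon contacts, with the azide chain and the alkyne carbons closing on each other. 49% into the stretch of the path in which the bonds change, the electronic energy at B3LYP-D3(BJ)/def2-SVP in the gas phase stands at 16.3 kcal/mol above the complex of the two partners; N3-C9 is 2.05 Å long (bond order 0.49), N8-C4 is 1.87 Å long (0.63).

Back to the second question: where along the path does each new bond do its changing? N8-C4 reaches half of its change at 51% of the stretch of the path in which the bonds change, and N3-C9 reaches half of its change at 59% of that stretch.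

Is there any intermediate stop to note on the way down? In the calculation, the path has a single stage.

Then the product end, with the ring of `COc1ccccc1-[n:3]1[n:5][n:8][c:4](Br)[c:9]1C` in view and the same two contacts to check: 99% into the stretch of the path in which the bonds change, the electronic energy at B3LYP-D3(BJ)/def2-SVP in the gas phase stands at 43.7 kcal/mol below the complex of the two partners; N3-C9 is 1.45 Å long (bond order 1.15), N8-C4 is 1.37 Å long (1.28).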